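How far can the median of a class stand in for one of its members? Let us try it on one reaction, and you start where you must start: with the drawings.

The reactant is `N/[C:7](O)=[C:8](\N)C[C:4](=O)[NH2:1]`. Follow the chain. C7 carries an amino group and a hydroxyl group and is drawn with a double bond to C8. C8 carries an amino group of its own and a methylene group, and that methylene group leads on to C4, the carbon of a primary amide whose nitrogen is N1. Now the product, `N[C:7](O)([C:8]1(N)C[C:4]1=O)[NH2:1]`. What has changed? C4-C8 forms, so C8, the methylene carbon and C4 close a three-membered ring that keeps the carbon-oxygen double bond on C4. The amide bond C4-N1 breaks. C7-N1 forms, so the amino group has moved from C4 to C7. C7-C8 drops to a single bond. At the saddle point the reacting atoms C4, C8, C7 and N1 make a ring of four atoms.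

Where do you look for a number before you have one for this molecule? You look at relatives.

What makes these reactions one class: C4-C8 and C7-N1 form, C4-N1 breaks, and C7-C8 changes its bond order; one reactant molecule; the RGD1 data set, computed anew at B3LYP-D3(BJ)/def2-SVP. Nothing else is shared by rule. The numbers of the class are counted over the 32 reactions of this class from the RGD1 data set that we have computed anew, each with a path of our own that joins its two ends.

Before the energies, one convention: what follows is electronic energy at ωB97M-V/def2-TZVP on geometries from B3LYP-D3(BJ)/def2-SVP in the gas phase wherever nothing else is named, with each barrier counted from the minimum at the reactant end of the path. For these relatives the calculations give a median barrier of the class of 79.4 kcal/mol in electronic energy above the minimum at the reactant end of the path. That is the anchor: a median, and not this reaction's barrier. How wide is the spread below it? One marker of the spread is a 10th-percentile barrier of the class of 65.1 kcal/mol. The other end of the path has its own marker, a median reaction energy of the class of 41.6 kcal/mol in electronic energy.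

Now use the card on our case. Here the class card's estimate of 79.5 kcal/mol for the barrier in electronic energy above the minimum at the reactant end of the path at ωB97M-V/def2-TZVP//B3LYP-D3(BJ)/def2-SVP in the gas phase, made without this reaction, came out 16.7 kcal/mol too high. How good is this way of estimating across its own set? The count yields a mean absolute error of 11.9 kcal/mol for the card's own estimate of the barrier in electronic energy (the median of the other members), each member left out in turn.

And the molecule itself? Its own path has a barrier of 62.8 kcal/mol in electronic energy above the minimum at the reactant end of the path at ωB97M-V/def2-TZVP//B3LYP-D3(BJ)/def2-SVP in the gas phase. Between the two ends lies a reaction energy of 39.5 kcal/mol in electronic energy between the minima at the two ends of the path at ωB97M-V/def2-TZVP//B3LYP-D3(BJ)/def2-SVP in the gas phase.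

The lengths remain. Take the breaking bond: the relatives span from a 10th-percentile C4-N1 length of 1.54 Å at the transition states of the class to a 90th-percentile C4-N1 length of 2.14 Å. For the new bond to nitrogen they show a median C7-N1 length of 1.89 Å. What does the card say for our saddle point? For the ring-closing bond, the class card's estimate of 1.62 Å for C4-C8 at the transition state, made without this reaction, came out 0.19 Å too short. For the migrating nitrogen's new bond, the class card's estimate of 1.90 Å for C7-N1 at the transition state, made without this reaction, came out 0.32 Å too long. For its old bond, the class card's estimate of 1.66 Å for C4-N1 at the transition state, made without this reaction, came out 0.07 Å too long. The optimised saddle point itself has 1.81 Å for C4-C8 and 1.58 Å for C7-N1 and 1.59 Å for C4-N1 at the transition state. So how is N1 placed between its two carbons? You find that C7-N1 at the transition state, 1.58 Å, and C4-N1, 1.59 Å, are about the same. A length alone is only a length, and for progress you need a scale: bond orders are Wiberg bond orders in the IAO basis, at B3LYP-D3(BJ)/def2-SVP. On that scale, C7-N1 is further along than C4-N1 at the transition state, and at the transition state, C7-N1 is further along than C4-C8. Where on the path does the saddle point lie? By the calculation, this is a central transition state.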